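`C[C@@:8]1(c2ncco2)[CH2:1][C:5](=O)[O:9]1`

The bonds that have to break are C1-C5 and C8-O9, and the bonds that have to gain order are C1-C8 and O9-C5, in `C[C@@:8]1(c2ncco2)[CH2:1][C:5](=O)[O:9]1>>C[C:8](c1ncco1)=[CH2:1].O=[C:5]=[O:9]`.

The step drawn here, read from left to right, is a loss of carbon dioxide from a beta-lactone ([2+2] cycloreversion to an alkene).

The reactant, `C[C@@:8]1(c2ncco2)[CH2:1][C:5](=O)[O:9]1`, holds a four-membered ring of C8, C1, C5 and O9. C5 is the carbonyl carbon of that ring: it has a doubly bonded oxygen outside the ring, a single bond to O9 and a single bond to C1. C1 is the ring's methylene, with two hydrogens, and it links C5 to C8. O9 is the ring oxygen, bonded to C5 and C8. C8 is a quaternary carbon: besides O9 and C1 it carries a methyl group and an oxazole. The oxazole is a five-membered ring with one nitrogen and one oxygen, joined to C8 through the carbon that stands between those two heteroatoms. With four different groups on it, C8 is a stereocentre, and the drawing gives its configuration.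

C1-C5 and C8-O9 share no atom, so cutting both splits the four-membered ring into two molecules. C1-C8 rises to a double bond in `[CH2:1]=[C:8](C)c1ncco1`, an alkene with a terminal methylene at C1 and with the methyl group and the oxazole on C8. This alkene has no stereocentre. O9-C5 rises to a double bond in `O=[C:5]=[O:9]`, where C5 bears two doubly bonded oxygens. The methyl group and the oxazole ring have no bond among those that change.

Both barriers are electronic energies in the gas phase, counted from the reactant at its lowest located minimum, on geometries from B3LYP-D3(BJ)/def2-SVP. This step's barrier reads 29.6 kcal/mol at B3LYP/def2-SVP and 28.9 kcal/mol at B3LYP-D3(BJ)/def2-SVP, a move by -0.7 kcal/mol. That move has a median of -0.8 kcal/mol in its class (166 steps computed alike) and runs from -1.3 kcal/mol to -0.5 kcal/mol in eight of ten: this step lies inside that span. In eight of ten or more of these steps the class's median, added to the barrier at B3LYP/def2-SVP, gave the barrier at B3LYP-D3(BJ)/def2-SVP to within 0.5 kcal/mol: on a next step of the class computed alike allow for that much. Tried on this step: 28.8 kcal/mol expected, 28.9 kcal/mol found at B3LYP-D3(BJ)/def2-SVP: off by 0.1 kcal/mol, inside the allowance. With the geometries unchanged, a better level, ωB97M-V/def2-TZVP, gives this step a barrier of 37.6 kcal/mol.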